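Start from the reaction as drawn: `COC(=O)C[N+:8](=[CH2:3])[O-:7].CO[CH:4]=[CH2:5]>>COC(=O)C[N:8]1[CH2:3][C@H:4](OC)[CH2:5][O:7]1`. On the one side stands a nitrone. Its methylene end C3 is double-bonded to N8, its oxygen O7 sits on the same nitrogen with a formal negative charge, and N8 also carries a methylene arm that ends in a methyl ester. On the other side stands the alkene `[CH2:5]=[CH:4]OC`, with a methoxy group on C4 and two hydrogens on C5. The second member keeps the nitrone and replaces that one group: its alkene is `[CH2:5]=[CH:4]C(F)(F)F`, with a trifluoromethyl group on C4. The group that varies stands on an atom of a forming bond: C3-C4 forms, O7-C5 forms, and a five-membered ring closes.

What might one guess from these structures alone? The forecaster reasoned that a methoxy group would make the alkene electron-rich. The forecaster reasoned that such an alkene would naturally pair C3 with C5. The path drawn here would then force C3 onto the methoxy-bearing carbon against that polarization. With a trifluoromethyl group the alkene would be electron-poor, and its accepting orbital would be concentrated on C5. The forecaster thought that O7 would then be well matched to C5, and that C3 would be matched to C4. The forecaster concluded that the trifluoromethyl member would have the lower barrier, and it expected a moderate gap.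

The level is ωB97M-V/def2-TZVP//B3LYP-D3(BJ)/def2-SVP in the gas phase, the energies are given in electronic energy and a barrier is counted from the separated molecules, unless something else is named. The blind forecast that the trifluoromethyl member would have the lower barrier holds: the barrier in electronic energy above the separated molecules at ωB97M-V/def2-TZVP//B3LYP-D3(BJ)/def2-SVP in the gas phase for the trifluoromethyl member, 7.6 kcal/mol, is lower than that for the methoxy member, 16.6 kcal/mol. On the size of the gap, the blind forecast of 2.5 kcal/mol for the gap by which the trifluoromethyl member would lie below the other, both barriers taken in electronic energy above the separated molecules at ωB97M-V/def2-TZVP//B3LYP-D3(BJ)/def2-SVP in the gas phase, came out 6.5 kcal/mol too small.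

What, then, does swapping the group on C4 do to the barrier? In the calculation, the barrier in electronic energy above the separated molecules at ωB97M-V/def2-TZVP//B3LYP-D3(BJ)/def2-SVP in the gas phase of the trifluoromethyl member lies 9.0 kcal/mol below that of the methoxy member. Computed with the geometries' own method, the barrier in electronic energy above the separated molecules at B3LYP-D3(BJ)/def2-SVP in the gas phase for the trifluoromethyl member, 1.0 kcal/mol, is lower than that for the methoxy member, 10.1 kcal/mol.

How far have the new bonds come at each transition state? By bond order is meant the Wiberg bond order in the IAO basis, by charge the IAO charge, at B3LYP-D3(BJ)/def2-SVP. The group stands on C4, and the bond at that atom is C3-C4. Here the calculation finds that the share of its change in bond order that C3-C4 has made at the transition state of the trifluoromethyl member, 35%, is smaller than that at the transition state of the methoxy member, 42%. The other new bond is O7-C5, at the carbon next to C4. For it, the two members are about the same in the share of its change in bond order that O7-C5 has made and the charge on O7, all at the transition state. Inside the trifluoromethyl member, at the transition state of the trifluoromethyl member, O7-C5 and C3-C4 are about equally far along. The transition state is early in both members.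

Where does the step end? In the calculation, the reaction energy in electronic energy between the separate, relaxed molecules of the two sides at ωB97M-V/def2-TZVP//B3LYP-D3(BJ)/def2-SVP in the gas phase for the trifluoromethyl member, -38.9 kcal/mol, is lower than that for the methoxy member, -32.9 kcal/mol.

What sits on the three carbons at the transition state? At C4, the atom that carries the group, the charge on C4 at the transition state of the trifluoromethyl member, -0.26 e, is more negative than that at the transition state of the methoxy member, 0.02 e. At C3, across the forming bond from it, the charge on C3 at the transition state of the trifluoromethyl member, -0.18 e, is more positive than that at the transition state of the methoxy member, -0.21 e. At C5, the terminal carbon of the alkene, the charge on C5 at the transition state of the trifluoromethyl member, -0.20 e, is more positive than that at the transition state of the methoxy member, -0.26 e.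

Does the charge on C5 at the transition state go along with the barrier here?

In this pair the lower barrier in electronic energy above the separated molecules at ωB97M-V/def2-TZVP//B3LYP-D3(BJ)/def2-SVP in the gas phase goes with the less negative charge on C5 at the transition state.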